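Let us start with the ring of six reacting atoms at the saddle point of this step, `C/[CH:9]=[CH:5]/[CH:8]=[CH:3]/C=O.FC(F)[CH:2]=[O:6]>>C[C@@H:9]1[CH:5]=[CH:8][C@H:3](C=O)[C@H:2](C(F)F)[O:6]1`: it runs C3, C8, C5, C9, O6, C2 and back to C3.

As drawn, from left to right, this step is a hetero-Diels-Alder reaction of a diene with a heterodienophile.

Let us read the drawing slowly. The diene is a chain with a methyl group on C9 and an aldehyde group on C3, and its drawn double bonds are C5-C9 and C3-C8. In the partner, C2 carries the difluoromethyl group and is double-bonded to O6. Two bonds form, C3-C2 and C9-O6. C3-C8, C5-C9 and C2-O6 each drop to a single bond, and C8-C5 rises to a double bond. The product is a six-membered ring with one oxygen in it, and it keeps the methyl group on C9, the aldehyde group on C3 and the difluoromethyl group on C2.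

We have one set of structures on the board: the saddle point and the minima on both sides are optimised at B3LYP-D3(BJ)/def2-SVP. This saddle point is endo, with the difluoromethyl group as the reference group, and in it the aldehyde group on C3 is s-trans to the reacting C3-C8 double bond. Every other level here is a single point on those geometries. So how high is the barrier at each level, and how far does the number differ from one level to the next?

We need a convention before we write any energy down: unless the sentence names something else, read every energy as electronic energy at B3LYP-D3(BJ)/def2-SVP in the gas phase and every barrier as measured from the separated molecules.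

Let us take the shifts ahead of the barriers. We begin with the level that keeps the functional of the optimisation and changes the basis set alone. Set against B3LYP-D3(BJ)/def2-SVP, B3LYP-D3(BJ)/6-31G(d)//B3LYP-D3(BJ)/def2-SVP moves the barrier, counted from the separated molecules, by 0.3 kcal/mol: the two values count as about the same; both barriers are in electronic energy in the gas phase. Now we turn to a level with another functional and another basis set. Set against B3LYP-D3(BJ)/def2-SVP, M06-2X/def2-TZVP//B3LYP-D3(BJ)/def2-SVP raises the barrier, counted from the separated molecules, by 5.6 kcal/mol; both barriers are in electronic energy in the gas phase. One level remains on our list. Set against B3LYP-D3(BJ)/def2-SVP, ωB97X-D/def2-TZVP//B3LYP-D3(BJ)/def2-SVP raises the barrier, counted from the separated molecules, by 8.6 kcal/mol; both barriers are in electronic energy in the gas phase.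

What are the barriers themselves? One set of structures, the saddle point and the minima on both sides as optimised at B3LYP-D3(BJ)/def2-SVP, gives a barrier in electronic energy above the separated molecules in the gas phase of 11.9 kcal/mol at B3LYP-D3(BJ)/def2-SVP, 12.2 kcal/mol at B3LYP-D3(BJ)/6-31G(d), 17.5 kcal/mol at M06-2X/def2-TZVP and 20.5 kcal/mol at ωB97X-D/def2-TZVP.

Now the other end of the path: what separates the two sides of the step at each level? We start from the level of the optimisation, where the calculation has a -26.8 kcal/mol reaction energy in electronic energy between the separate, relaxed molecules of the two sides at B3LYP-D3(BJ)/def2-SVP in the gas phase. Beneath it we write a -26.2 kcal/mol reaction energy in electronic energy between the separate, relaxed molecules of the two sides at B3LYP-D3(BJ)/6-31G(d)//B3LYP-D3(BJ)/def2-SVP in the gas phase. The next line on the board carries a -28.5 kcal/mol reaction energy in electronic energy between the separate, relaxed molecules of the two sides at M06-2X/def2-TZVP//B3LYP-D3(BJ)/def2-SVP in the gas phase. We close the column with a -24.9 kcal/mol reaction energy in electronic energy between the separate, relaxed molecules of the two sides at ωB97X-D/def2-TZVP//B3LYP-D3(BJ)/def2-SVP in the gas phase.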